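Take nothing on trust but the drawing. At the reactant end of the path stands `CO[C:6](=[O:4])[N-:3][N+:2]#[C:8]C#N`, and the other end of the path is `CO[c:6]1[o:4][c:8](C#N)[n:2][n:3]1`. As drawn, from left to right, this step is a ring closure of an N-acyl nitrile imine to a 1,3,4-oxadiazole. The ring closes through the carbonyl oxygen of the alkoxycarbonyl group on nitrogen, not through that group's alkoxy oxygen.

Now read the atoms off the drawing, one at a time. C6 carries the methoxy group, a double bond to O4 and a single bond to N3. That gives C6 two oxygen atoms, and the labels must be kept straight. N3 bears the negative charge. N2, its neighbour, bears the positive charge and a triple bond to C8. C8 carries the cyano group. Walk along the chain O4, C6, N3, N2, C8, and its two ends are the atoms that have to join.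

Now check the other end of the path. The ring in the product has five members, and the product bears no formal charge. C8-O4 is the new bond, and it closes that ring. C6-O4 drops to a single bond. N3-C6 rises to a double bond. C8-N2 is drawn triple at the reactant end and stands in the ring at the other. The methoxy group stays on C6 and the cyano group stays on C8.

That is what the drawing tells. Energies and bond orders have to come from the calculation. What follows is electronic energy at B3LYP-D3(BJ)/def2-SVP in the gas phase, with each barrier counted from the minimum at the reactant end of the path, wherever nothing else is named. Bond orders are Wiberg bond orders in the IAO basis.

Begin with C8 and O4, the two atoms that must join. How far apart do they stand near the opening of the stretch in which the bonds change, and at what energy? 3% into the stretch of the path in which the bonds change, the electronic energy at B3LYP-D3(BJ)/def2-SVP in the gas phase stands at 11.6 kcal/mol above the minimum at the reactant end of the path; C8-O4 is 2.48 Å long (bond order 0.09).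

Now the top of the climb: how high is it? The climb comes out as a barrier of 14.1 kcal/mol above the minimum at the reactant end of the path, in electronic energy at B3LYP-D3(BJ)/def2-SVP in the gas phase. The check on that figure is a barrier of 10.2 kcal/mol above the minimum at the reactant end of the path, in electronic energy at ωB97M-V/def2-TZVP//B3LYP-D3(BJ)/def2-SVP in the gas phase.

Where on the way does that top stand? The transition state comes at 36% of the stretch of the path in which the bonds change. How much of the new bond exists at that place? At the transition state the forming bond stands at 23% of its change in bond order; under 40% counts as early and over 60% as late, so it is early; the per cent of the stretch measures something else, the place on the way. And where does C8-O4 pass the middle of its change? C8-O4 reaches half of its change at 61% of the stretch of the path in which the bonds change. The path runs in one stage.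

Back to C8 and O4, then. Does C8-O4 deserve the name of a bond at the far side of the stretch? 95% into the stretch of the path in which the bonds change, the electronic energy at B3LYP-D3(BJ)/def2-SVP in the gas phase stands at 8.1 kcal/mol below the minimum at the reactant end of the path; C8-O4 is 1.49 Å long (bond order 0.93). The path goes on beyond the point at 95% of that stretch: the energy there is still 7.9 kcal/mol above the minimum at the product end of the path. The step as a whole comes to a reaction energy of -16.0 kcal/mol between the minima at the two ends of the path, in electronic energy at B3LYP-D3(BJ)/def2-SVP in the gas phase. On the same geometries the more reliable ωB97M-V/def2-TZVP gives this step a reaction energy of -29.2 kcal/mol.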